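`CC[C:4]([CH:5]=[CH2:6])=[CH2:3].O=C/[CH:2]=[CH:7]/Cl`

Two bonds have to be made: C6-C2 forms and C3-C7 forms. Nothing is marked as breaking. I write the reaction down with its labels: `CC[C:4]([CH:5]=[CH2:6])=[CH2:3].O=C/[CH:2]=[CH:7]/Cl>>CC[C:4]1=[CH:5][CH2:6][C@H:2](C=O)[C@@H:7](Cl)[CH2:3]1`.

I start with the diene `[CH2:6]=[CH:5][C:4](=[CH2:3])CC`. C3 and C6 are its two methylene ends. C4 carries the ethyl group. C5 lies between C4 and C6. The other molecule is `O=C/[CH:2]=[CH:7]/Cl`. C2 carries the aldehyde group and C7 carries the chlorine.

Now the bookkeeping inside the carbon chain. C6-C5 drops to a single bond. C4-C3 drops to a single bond. C2-C7 drops to a single bond. C5-C4 rises to a double bond. The product `CCC1=CC[C@H](C=O)[C@@H](Cl)C1` is a cyclohexene with the aldehyde group and the chlorine on neighbouring ring carbons.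

At the saddle point the reacting atoms form a ring of six atoms. The diene is s-cis there, and the approach is exo. The saddle point and the minima on both sides were optimised at B3LYP-D3(BJ)/def2-SVP in the gas phase. Every other level is a single point on those geometries.

What is open? How high is the barrier at the geometry's own level? What does each of the other levels give for it? By how much does each of them differ from the first?

I fix the convention: unless something else is named, an energy here is an electronic energy at B3LYP-D3(BJ)/def2-SVP in the gas phase, and a barrier is counted from the separated molecules.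

I take the barriers level by level: on the geometries optimised at B3LYP-D3(BJ)/def2-SVP, the saddle point's and those of the minima on both sides, the barrier in electronic energy above the separated molecules in the gas phase comes to 9.9 kcal/mol at B3LYP-D3(BJ)/def2-SVP, 19.9 kcal/mol at B3LYP/def2-SVP, 8.3 kcal/mol at PBE0-D3(BJ)/def2-SVP, 16.4 kcal/mol at ωB97X-D/6-311+G(d,p) and 14.4 kcal/mol at ωB97X-D/def2-SVP.

Next the shifts, in the same order of levels. I begin with the level that shares its functional's name with the geometry's own: going from B3LYP-D3(BJ)/def2-SVP to B3LYP/def2-SVP//B3LYP-D3(BJ)/def2-SVP, in electronic energy in the gas phase, raises the barrier, counted from the separated molecules, by 10.1 kcal/mol. The next level is up, and going from B3LYP-D3(BJ)/def2-SVP to PBE0-D3(BJ)/def2-SVP//B3LYP-D3(BJ)/def2-SVP, in electronic energy in the gas phase, lowers the barrier, counted from the separated molecules, by 1.6 kcal/mol. Two levels remain, and for one of them going from B3LYP-D3(BJ)/def2-SVP to ωB97X-D/6-311+G(d,p)//B3LYP-D3(BJ)/def2-SVP, in electronic energy in the gas phase, raises the barrier, counted from the separated molecules, by 6.5 kcal/mol. For the other, going from B3LYP-D3(BJ)/def2-SVP to ωB97X-D/def2-SVP//B3LYP-D3(BJ)/def2-SVP, in electronic energy in the gas phase, raises the barrier, counted from the separated molecules, by 4.5 kcal/mol.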